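I start with what is drawn. The first molecule is `[CH:9]#[N+:4][CH2-:3]`. It has three heavy atoms in a row. C9 is a terminal carbon with one hydrogen, N4 in the middle carries the positive formal charge, and C3 is a methylene end with the negative formal charge. The other molecule is `CC/[CH:1]=[CH:7]/C=O`. Here C1 and C7 are the two carbons of the double bond. C1 bears an ethyl group. C7 bears the aldehyde group. The double bond is drawn trans.

Now the product, `CC[C@@H:1]1[CH:9]=[N:4][CH2:3][C@H:7]1C=O`. I trace the ring atom by atom: C1, C9, N4, C3, C7, and back to C1. That is a five-membered ring. The ethyl group still sits on C1 and the aldehyde group still sits on C7.

I list the changes. C9-C1 forms. C3-C7 forms. C1-C7 drops to a single bond. C9-N4 drops from a triple to a double bond. I note the whole reaction once: `[CH:9]#[N+:4][CH2-:3].CC/[CH:1]=[CH:7]/C=O>>CC[C@@H:1]1[CH:9]=[N:4][CH2:3][C@H:7]1C=O`.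

My questions are these. Where on the path does the transition state lie? How high is the barrier? How do the two new bonds stand at points along the way? Does the path pass through one stage or through several?

I fix my conventions. For energies: unless something else is named, an energy here is an electronic energy at B3LYP-D3(BJ)/def2-SVP in the gas phase, and a barrier is counted from the complex of the two partners. For bonds: bond orders are Wiberg bond orders in the IAO basis.

I walk from the reactant end. I pick a point on the climb and look at the two carbon-carbon gaps. In the calculation, at 26% of the stretch of the path in which the bonds change the electronic energy at B3LYP-D3(BJ)/def2-SVP in the gas phase is 6.0 kcal/mol above the complex of the two partners, with C9-C1 at 2.36 Å (bond order 0.23), C3-C7 at 2.71 Å (0.12).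

Next I want the top itself. The computed path says that the transition state comes at 31% of the stretch of the path in which the bonds change. As for its character, judged by how far the bond changes have come, the transition state is early. In this transition state, the aldehyde carbonyl group is s-trans to the reacting C1-C7 double bond.

How high is it? The climb comes out as a barrier in electronic energy above the complex of the two partners at B3LYP-D3(BJ)/def2-SVP in the gas phase that comes to 6.2 kcal/mol. On the same geometry a second method yields a barrier in electronic energy above the complex of the two partners at ωB97M-V/def2-TZVP//B3LYP-D3(BJ)/def2-SVP in the gas phase that comes to 8.0 kcal/mol.

Now the two new bonds, each taken by itself. For one of them, C9-C1 reaches half of its change at 45% of the stretch of the path in which the bonds change. For the other, C3-C7 reaches half of its change at 59% of that stretch.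

How many stages are there? The calculation finds that the path runs in one stage.

I go on to the product end. What I look at there is the ring closure at both junctions, again through the two new bonds. On the computed path, at 96% of the stretch of the path in which the bonds change the electronic energy at B3LYP-D3(BJ)/def2-SVP in the gas phase is 46.4 kcal/mol below the complex of the two partners, with C9-C1 at 1.55 Å (bond order 0.97), C3-C7 at 1.81 Å (0.85).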